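`COc1ccccc1C[C@@H]1[C@H](OC(C)=O)[C@@H](O)C[N@H+:7]1[C@@:6](Oc1ccccc1)(OC(C)(C)C)[O-:3].c1[nH:11][c:2](ccc1)=[O:5]`

The forecaster thought first of two opposite charges left poorly stabilised in the gas phase. Those charges stand on N7 and O3 in the drawing: `COc1ccccc1C[C@@H]1[C@H](OC(C)=O)[C@@H](O)C[N@H+:7]1[C@@:6](Oc1ccccc1)(OC(C)(C)C)[O-:3].c1[nH:11][c:2](ccc1)=[O:5]>>[C@:6](Oc1ccccc1)(OC(C)(C)C)([OH:3])[N:7]1[C@@H]([C@@H]([C@@H](O)C1)OC(=O)C)Cc1c(cccc1)OC.[OH:5][c:2]1[n:11]cccc1`.

As drawn, the step is a proton relay via 2-pyridone which converts a zwitterionic tetrahedral adduct into the neutral one.

What can be read off before anything is claimed? N7 bears H7 and is bonded to C6, which also carries O3. In the pyridone, N11 bears H11 and O5 stands on C2. The drawing demands that O3-H11 and H7-O5 form, while N7-H7 and N11-H11 break. What remains to be known? Three things: how high the barrier stands, how long O3-H11 is at the transition state, and how long N7-H7 is there.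

The forecaster reasoned that collapsing the charge separation should release much more energy than changing the pyridone into its hydroxy tautomer costs. It inferred the height of the barrier from that release. It also reasoned that zero-point loss in the two moving protons should offset part of the electronic barrier.

For the geometry, the forecaster judged O3 to be the most basic site, so H11 should lie largely on O3 at the transition state. The forecaster pictured O3-H11 as nearly formed there. It reasoned that the charge developing on the pyridone would then pull H7 from N7. H7 was thought to be the proton in flight, with N7-H7 stretched.

So what is the barrier?

Behind both geometries and energies stands OrbMol v2 (a neural network potential). The scale is gas-phase free energy (Grimme's treatment of low modes, 298 K, 1 atm), from the minimum on the reactant side; in that minimum the molecules lie together as one complex.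

The climb comes out as a barrier that comes to 4.6 kcal/mol. The blind forecast of 3.0 kcal/mol for the barrier proved 1.6 kcal/mol too low. A single arrangement and conformer of the partners was followed, and a lower one may exist.

And how do the two sides compare in energy? This step carries a 0.9 kcal/mol reaction energy between the minima at either end, with the products together as one complex. At this level and between these complexes, the forecaster's guess of a large net release of energy did not hold.

Now the geometry, beginning with the outer pictures. The reactant shows N7-H7 of length 1.04 Å at the reactant end and N11-H11 measuring 1.04 Å in the path's first minimum. The product has O3-H11 measuring 1.00 Å at the end of the path and H7-O5 measuring 1.00 Å at the product end.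

What does the saddle point look like between those pictures? On the pyridone nitrogen, the structure there has N11-H11 at 1.44 Å in the transition structure. Bond orders are Wiberg's, taken from GFN2-xTB.

How far has each bond changed at the saddle point? Around H11 stand a bond order of 0.59 for O3-H11 in the transition structure and a bond order of 0.27 for N11-H11. Around H7 stand a bond order of 0.61 for N7-H7 and a bond order of 0.27 for H7-O5. The neighbouring bonds between heavy atoms show a bond order of 1.10 for C6-O3 and a bond order of 1.34 for O5-C2.

What length belongs to the oxygen that receives H11? The saddle point has O3-H11 at 1.10 Å in the transition state. The forecast of 1.08 Å for O3-H11 came out 0.02 Å too short. O3-H11 at the transition state, 1.10 Å, is shorter than H7-O5, 1.39 Å.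

And what of the nitrogen that gives up H7? The optimised structure shows N7-H7 measuring 1.15 Å at the saddle point. The forecast of 1.22 Å for N7-H7 came out 0.07 Å too long. The potential imitates ωB97M-V with def2-TZVPD. A fit to DFT on similar steps lowered the energy of the saddle point by three tenths of a kcal/mol.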